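Student: How high is the barrier for this step, and how much does that number depend on the level of theory?

Tutor: Let us begin with the drawing, `COC(=O)[C:3]1=[CH:12][CH:11]=[C:7](C)[CH2:8][CH2:6]1.[CH:2]#[CH:1]>>COC(=O)[c:3]1[cH:12][cH:11][c:7](C)[cH:8][cH:6]1.[CH2:2]=[CH2:1]`. The ring on the left has six members. C3 carries the ester group and C7 carries a methyl group. C6 stands next to C3, C8 stands next to C7, and C6 and C8 are the two saturated ring carbons, bonded to each other. The partner has no substituents at all, only a hydrogen on each of C1 and C2.

Now compare the two sides. H8 leaves C8 and ends on C2, while H6 leaves C6 and ends on C1. Thus two bonds break, H8-C8 and C6-H6, and two form, H8-C2 and H6-C1. The ring ends up as a benzene ring, and C8-C6 gains double-bond character. The partner ends up as ethylene, as C1-C2 drops from a triple to a double bond.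

The step drawn here, read from left to right, is a transfer of two hydrogens from a cyclohexadiene to an alkyne, drawn as one step.

The saddle point and the minima on both sides were optimised at B3LYP-D3(BJ)/def2-SVP. The levels M06-2X/def2-TZVP and ωB97X-D/def2-SVP are single points on those geometries. That leaves two open questions. What does each change of level do to the barrier? And how high is the barrier at each level?

Some bookkeeping comes next: unless the sentence names something else, read every energy as electronic energy at B3LYP-D3(BJ)/def2-SVP in the gas phase and every barrier as measured from the separated molecules.

Take the shifts before the barriers. In electronic energy in the gas phase, the change from B3LYP-D3(BJ)/def2-SVP to M06-2X/def2-TZVP//B3LYP-D3(BJ)/def2-SVP raises the barrier, counted from the separated molecules, by 10.4 kcal/mol. Next, in electronic energy in the gas phase, the change from B3LYP-D3(BJ)/def2-SVP to ωB97X-D/def2-SVP//B3LYP-D3(BJ)/def2-SVP raises the barrier, counted from the separated molecules, by 5.0 kcal/mol.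

Now to the barriers themselves. On the geometries optimised at B3LYP-D3(BJ)/def2-SVP, the saddle point's and those of the minima on both sides, the barrier in electronic energy above the separated molecules in the gas phase comes to 22.2 kcal/mol at B3LYP-D3(BJ)/def2-SVP, 32.6 kcal/mol at M06-2X/def2-TZVP and 27.2 kcal/mol at ωB97X-D/def2-SVP.

What about the two ends of the path? The calculation arrives at a -52.0 kcal/mol reaction energy in electronic energy between the separate, relaxed molecules of the two sides at B3LYP-D3(BJ)/def2-SVP in the gas phase. Moving on to the single points, the step has a -47.1 kcal/mol reaction energy in electronic energy between the separate, relaxed molecules of the two sides at M06-2X/def2-TZVP//B3LYP-D3(BJ)/def2-SVP in the gas phase. The remaining entry is a -50.4 kcal/mol reaction energy in electronic energy between the separate, relaxed molecules of the two sides at ωB97X-D/def2-SVP//B3LYP-D3(BJ)/def2-SVP in the gas phase.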